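How do I read two reactions side by side, from their drawings all the way to their free-energy barriers?

Begin with the drawings, and take your time over them: the first reaction is `C=[CH2:11].ON(O)[C:8](O)=[O:3]>>C=[CH:11][C:8](O)(N(O)O)[OH:3]`, and the second reaction is `O[C:10](O)=[O:4].C[NH:7][CH2:12]C>>C[NH:7][C:10](O)(O)[O:4][CH2:12]C`.

Take the first reaction whole. One partner is ethene, with two hydrogens on each carbon. Only one carbon of it carries a label, C11 (the hydrogen that leaves this carbon is called H11), and its carbon-carbon double bond is still there at the end. The other partner is built round a carbon, C8, that has three neighbours: O3 by a double bond, a hydroxyl oxygen by a single bond, and a nitrogen that bears two hydroxyl groups of its own. All the hydrogens of this partner sit on oxygen, in its hydroxyl groups.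

What changes can be read straight off the two sides. C8-C11 forms, and the ethene carbon C11 is now attached to C8. C11-H11 breaks and O3-H11 forms: H11 leaves the carbon and ends on the oxygen. C8-O3 drops to a single bond, and O3 is now a hydroxyl oxygen. That makes two bonds that form, one that breaks, and one that drops to a single bond. At the saddle point the reacting atoms C8, C11, H11 and O3 form a ring of four atoms. At the end C8 carries four single bonds: to C11, to O3, to the hydroxyl oxygen it had from the start, and to the nitrogen. The ethene has become a vinyl group, and the nitrogen with its two hydroxyl groups stays attached as drawn. What is new is a carbon-carbon single bond and a hydroxyl group in place of the carbonyl oxygen; what is gone is the carbonyl group.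

Each barrier is counted from the separated molecules; all stand at ωB97M-V/def2-TZVP on geometries from B3LYP-D3(BJ)/def2-SVP in the gas phase. Temperature 298.15 K; zero-point and thermal terms from a frequency calculation at B3LYP-D3(BJ)/def2-SVP. For the first reaction, in kcal/mol: 72.2 in electronic energy, 69.8 with zero-point energy, 69.1 as an enthalpy, 80.9 as a free energy (harmonic, 1 atm), 79.0 as a free energy (low modes after Grimme, 1 M).

Turn to the second reaction, where carbonic acid meets an amine. The central carbon of the acid, C10, has three neighbours: O4 by a double bond and two hydroxyl oxygens by single bonds. The amine nitrogen N7 carries a methyl group, a hydrogen, and an ethyl group joined through its methylene carbon C12. The hydrogens of this reaction sit on the two hydroxyl groups, on N7, and on the carbons of the methyl and ethyl groups.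

Here the changing bonds run through heavy atoms alone. N7-C10 forms and C12-O4 forms, while C12-N7 breaks. C10-O4 drops to a single bond. The ethyl group has travelled from N7 to O4, and N7 has kept its methyl group and its hydrogen. Every hydrogen of the drawing stays on the atom that held it. The reacting atoms N7, C10, O4 and C12 form a ring of four atoms at the saddle point. At the end C10 carries four single bonds: to N7, to O4, and to its two hydroxyl oxygens. What is new is an ethoxy group and a methylamino group on the central carbon; what is gone is the carbonyl group and the link between the nitrogen and the ethyl group.

The barrier of the second reaction, kind by kind, in kcal/mol: 72.3 (electronic energy), 71.3 (with zero-point energy), 71.2 (enthalpy), 82.7 (free energy, harmonic, 1 atm), 81.3 (free energy, low modes after Grimme, 1 M). From 1 atm to 1 M both free-energy barriers fall by 1.9 kcal/mol at 298.15 K (RT ln 24.46): in each reaction two molecules become one saddle point. Apart from the standard state, the last step moves the first reaction's barrier by about +0.1 and the second's by about +0.5 kcal/mol: the low modes' treatment after Grimme.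

Lay the two drawings next to each other. Each has at its centre a carbon with a double bond to oxygen and two single bonds to other atoms, and each ends with that carbon in four single bonds. In the one drawing the new partner of the former carbonyl oxygen is a hydrogen taken from a carbon; in the other it is an ethyl group taken from a nitrogen. The new bond at the central carbon goes to a carbon in the one and to a nitrogen in the other. Nitrogen stands in both drawings, in different places: in the ethene reaction it sits beside the central carbon from the start, bearing hydroxyl groups, and none of its bonds changes; in the carbonic acid reaction it is one of the reacting atoms.

Across both drawings, look at the atoms at the changing bonds: in the first reaction a hydrogen is among the atoms whose bonds form or break, in the second reaction none is; both start from two molecules and end as one; the two are paired because their electronic barriers lie within 5.0 kcal/mol, their heavy atoms within three, they share no molecule and are not of one class. In electronic energy the two barriers lie within 1.0 kcal/mol of each other; in free energy (low modes after Grimme, 1 M) the second reaction's is the higher by 2.3 kcal/mol. Zero-point energy gives -1.4, the step to enthalpy -0.6, the step to free energy +0.3 and the last step -0.5 kcal/mol to the first reaction's barrier less the second's: in sum -2.2 kcal/mol, from -0.1 kcal/mol in electronic energy to -2.3 kcal/mol in free energy (low modes after Grimme, 1 M); a plus raises the first reaction's barrier against the second's. No other step moves the gap as far as zero-point energy does; among pairs of this kind (a hydrogen at the changing bonds in one reaction alone; both from two molecules to one) chosen as this one is, computed alike, in which one step leads at all, it is that step in 57 of every 100. Zero-point energy shifts the first reaction's barrier by -2.4 and the second reaction's by -1.0 kcal/mol; the lower of the two steps is the first reaction's.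

C11-H11 sits on the ethene as drawn, at the carbon C11 that carries the new bond C8-C11.

The drawings show seven bonds to hydrogen at the start of the first reaction and eleven at the start of the second. Above 2,500 cm-1 the first reaction has seven modes in the two separate molecules and six at the saddle point, the second eleven and eleven; in both the first count equals the number of bonds to hydrogen atoms; in the first reaction one bond to hydrogen breaks, C11-H11, and one such mode is missing at the saddle point; in the second reaction none breaks and none is missing. The first reaction's zero-point step has -4.7 from the modes above 2,500 cm-1 and +2.3 kcal/mol from all other modes together, the second's +0.9 and -1.9 kcal/mol: the part of the modes above 2,500 cm-1 is the lower in the first reaction. The zero-point step is the lower where a hydrogen is among the atoms whose bonds form or break, as in 67 of 100 pairs of this kind; here every pair of the kind is counted, whichever step leads, and only the two zero-point steps are compared. The modes above 2,500 cm-1 are the stretches of the bonds to hydrogen; in the first reaction the hydrogen whose bond breaks has no such stretch at the saddle point, and that stretch's zero-point energy comes off the barrier; of the gap of 5.6 kcal/mol that the modes above 2,500 cm-1 put between the two zero-point steps, all other modes together close 4.2 kcal/mol again.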